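The forecaster could see the drawn structures and which bonds change, and it could see no number of the calculation. The step in front of it is `CC[N+:5](=[CH2:4])[O-:1].Cl[C:6]#[CH:2]>>CC[N:5]1[CH2:4][C:6](Cl)=[CH:2][O:1]1`. As drawn, from left to right, this step is a 1,3-dipolar cycloaddition of a nitrone to an alkyne. Partner A is `[CH2:4]=[N+:5]([O-:1])CC`, which bears O1, C4 and N5, and partner B is `[CH:2]#[C:6]Cl`, which bears C2 and C6.

In partner A, N5 carries the ethyl group and is bonded to O1 and to the methylene carbon C4, with a double bond from N5 to C4, a formal plus charge on N5 and a formal minus charge on O1. In partner B, C6 carries the chlorine and C2 carries the hydrogen, with a triple bond between them. The two bonds that form are C4-C6 and O1-C2, and they close a five-membered ring. In that ring, C4-N5 drops to a single bond and C6-C2 stands as a double bond, with the chlorine still on C6.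

The forecaster judged partner A to be a small and reactive molecule. The forecaster expected partner B to be only a modest reaction partner. It reasoned that the chlorine should polarise the triple bond somewhat and should leave its empty orbital fairly high. The forecaster reasoned that bending the linear triple bond would cost energy on the way to the transition state. The forecaster mistakenly assumed that much of the entropy cost would still be unpaid at that point, counting from the complex of the partners, though most of that cost is already paid when the complex forms. The forecaster inferred one figure for the free energy barrier from these points.

For the geometry, the forecaster reasoned that C4-C6 would be the more advanced of the new bonds and that O1-C2 would trail. The forecaster assumed that the chlorine on C6 would draw electron density and encourage C4-C6. The forecaster inferred a distance for each bond from this. The forecaster pictured both distances as well beyond final bond lengths, with the alkyne already partly bent. The forecaster concluded that the transition state would be central.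

Now for the energies. Unless the sentence names something else, read every energy as free energy (low modes after Grimme, 1 M) at PBE0-D3(BJ)/def2-TZVP on geometries from B3LYP-D3(BJ)/def2-SVP in the gas phase and every barrier as measured from the complex of the two partners. The path runs in one stage. On what each partner pays to reach the saddle point, the electronic distortion energy of partner A at B3LYP-D3(BJ)/def2-SVP in the gas phase, 10.4 kcal/mol, is smaller than that of partner B, 11.8 kcal/mol. Next to that comes an electronic interaction energy of -13.6 kcal/mol between the two distorted partners at the transition state at B3LYP-D3(BJ)/def2-SVP in the gas phase. Keeping the structures of the saddle point and of the minima on both sides as B3LYP-D3(BJ)/def2-SVP gave them, the barrier in free energy (low modes after Grimme, 1 M) above the complex of the two partners in the gas phase is 18.3 kcal/mol at B3LYP-D3(BJ)/def2-SVP, 20.6 kcal/mol at B3LYP/6-31G(d), 17.0 kcal/mol at PBE0-D3(BJ)/def2-SVP, 21.4 kcal/mol at ωB97X-D/6-311+G(d,p) and 18.9 kcal/mol at PBE0-D3(BJ)/def2-TZVP. The blind forecast of 24.0 kcal/mol for the barrier in free energy (low modes after Grimme, 1 M) above the complex of the two partners at PBE0-D3(BJ)/def2-TZVP//B3LYP-D3(BJ)/def2-SVP in the gas phase proved 5.1 kcal/mol too high. For the whole step the calculation has a reaction energy of -44.2 kcal/mol between the minima at the two ends of the path, in free energy (low modes after Grimme, 1 M) at PBE0-D3(BJ)/def2-TZVP//B3LYP-D3(BJ)/def2-SVP in the gas phase.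

The optimised structure of the saddle point has C4-C6 at 2.18 Å at the transition state. The forecast of 2.20 Å for C4-C6 proved 0.02 Å too long, which counts as a hit. The other new bond appears with O1-C2 at 2.17 Å. The forecast of 2.35 Å for O1-C2 proved 0.18 Å too long. The ring then has C4-C6 at 1.51 Å at the product end of the path and O1-C2 at 1.36 Å.

How far has the saddle point come along the path? The charges are IAO charges and the bond orders are of Wiberg's kind, in the IAO basis, at B3LYP-D3(BJ)/def2-SVP. The bond order of C4-C6 at the transition state, 0.34, and that of O1-C2, 0.30, are about the same. Of the bonds already present, the structure keeps a bond order of 1.41 for C4-N5 at the transition state, a bond order of 2.47 for C6-C2 and a bond order of 1.25 for N5-O1. Charge has moved between the molecules as well: partner A has given up 0.09 e of charge at the transition state, and partner B has taken up 0.09 e of charge at the transition state. C4-C6 has covered 33% of the way to its product bond order at the transition state, and O1-C2 has covered 26% of the way to its product bond order. On average the two forming bonds stand at 30% of their change in bond order, with a synchronicity of 0.88 at the transition state. The blind forecast that the transition state would be central does not hold: this is an early transition state.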